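A: The forecaster saw the two drawn structures, the list of bonds that change, and the level and medium. It saw no energy, no length and no bond order. The open chain is `CC(C)(C)O/[CH:3]=[CH:8]/[CH:4]=[CH:5]\[CH:9]=[CH2:2]` and the ring is `CC(C)(C)O[C@H:3]1[CH2:2][CH:9]=[CH:5][CH:4]=[CH:8]1`.

B: What can be read off the drawing alone?

A: C2 is the free methylene end of the chain. C3 is the other end, and it bears the tert-butoxy group. C2-C3 forms, and a six-membered ring results. No bond on the list breaks.

B: And the remaining five bonds?

A: C2-C9, C5-C4 and C8-C3 each drop to a single bond. C9-C5 and C4-C8 each rise to a double bond. C3 ends up with four single bonds.

B: How did the forecaster get from there to a barrier?

A: The forecaster reasoned that the oxygen substituent on C3 would push electrons into the chain and ease the closure relative to a bare hydrocarbon chain. It also expected the chain to pay for coiling up from its extended form, and it thought that this cost should count toward the barrier in free energy. The loss of freedom on tying the chain into a ring was expected to add to it as well.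

B: And the new bond at the saddle point?

A: The forecaster pictured a cyclic arrangement in which all six carbons would take part. It expected the new bond to be only partly made there and still long.

B: Where on the path did it put the transition state?

A: The forecaster judged the closure to be moderately exothermic. It argued that so delocalised a structure would look strongly like neither end, and its guess was central.

B: Then to the calculation. What convention do the energies follow?

A: Throughout, energies are given in free energy (low modes after Grimme, 1 atm) at ωB97M-V/def2-TZVP//B3LYP-D3(BJ)/def2-SVP in the gas phase, unless something else is named, and a barrier is counted from the reactant at its lowest located minimum. For the climb from the open chain the computed result is a barrier of 29.2 kcal/mol in free energy (low modes after Grimme, 1 atm) above the reactant at its lowest located minimum at ωB97M-V/def2-TZVP//B3LYP-D3(BJ)/def2-SVP in the gas phase. On that height, the blind forecast of 27.5 kcal/mol for the barrier in free energy (low modes after Grimme, 1 atm) above the reactant at its lowest located minimum at ωB97M-V/def2-TZVP//B3LYP-D3(BJ)/def2-SVP in the gas phase came out 1.7 kcal/mol too low, which counts as a hit.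

B: And the other side of the hill?

A: The ring closure comes with a -11.5 kcal/mol reaction energy in free energy (low modes after Grimme, 1 atm) between the separate, relaxed molecules of the two sides at ωB97M-V/def2-TZVP//B3LYP-D3(BJ)/def2-SVP in the gas phase.

B: How long is the new bond?

A: The optimised saddle point has C2-C3 measuring 2.28 Å at the transition state, against C2-C3 measuring 1.53 Å at the product end of the path. The blind forecast of 2.18 Å for C2-C3 at the transition state came out 0.10 Å too short, which counts as a hit.

B: How far has the bonding come at that point?

A: A word on terms: by bond order is meant the Wiberg bond order in the IAO basis, by charge the IAO charge, at B3LYP-D3(BJ)/def2-SVP. The saddle point shows a C2-C3 bond order of 0.39 at the transition state, and C2-C3 has made 38% of its change in bond order. Around the rest of the ring stand a C2-C9 bond order of 1.46, a C9-C5 bond order of 1.44 and a C5-C4 bond order of 1.40. Then come a C4-C8 bond order of 1.47 and a C8-C3 bond order of 1.35.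

B: Does the path pause anywhere?

A: The path runs in one stage.

B: And the position of the transition state along it?

A: Regarding the position, the blind forecast that the transition state would be central does not hold: the transition state is early.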